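Which end of this ylide bonds to which end of the alkyne, and how high is the barrier for each pairing?

Let us begin with the two molecules as drawn. In `[CH:7]#[N+:2][CH2-:5]` we have a chain of three atoms: C7 carries one hydrogen and a triple bond to N2, and N2 is joined to the methylene end C5. The formal positive charge stands on N2 and the formal negative charge on C5. In `Clc1ccccc1C[C:6]#[CH:1]` the triple bond lies at the end of the molecule: C1 bears only a hydrogen, while C6 bears a methylene arm. That arm leads to a benzene ring with a chlorine on the neighbouring ring carbon.

Two new bonds must join the ends of the chain to the two alkyne carbons, and there are two ways to pair them. Path 1 is drawn as `[CH:7]#[N+:2][CH2-:5].Clc1ccccc1C[C:6]#[CH:1]>>Clc1ccccc1C[C:6]1=[CH:1][CH:7]=[N:2][CH2:5]1`: C7-C1 forms and C5-C6 forms, which places the methylene end on the carbon with the arm. Path 2 is drawn as `[CH:7]#[N+:2][CH2-:5].Clc1ccccc1C[C:6]#[CH:1]>>Clc1ccccc1C[C:6]1=[CH:1][CH2:5][N:2]=[CH:7]1`: C7-C6 forms and C5-C1 forms, which places the methylene end on the carbon with the hydrogen. The products are `Clc1ccccc1C[C:6]1=[CH:1][CH:7]=[N:2][CH2:5]1` and `Clc1ccccc1C[C:6]1=[CH:1][CH2:5][N:2]=[CH:7]1`, each with a five-membered ring that contains one nitrogen. Both products show a double bond between C1 and C6 and a double bond between N2 and C7, and neither carries a formal charge.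

What might one anticipate from these structures? The forecaster reasoned that the highest occupied orbital of the ylide would have its large coefficient on C5, which is probably mistaken: in a simple nitrile ylide the larger coefficient is usually placed on the nitrile carbon, here C7. The forecaster reasoned that the arm on C6 would put the larger lobe of the alkyne's empty orbital on C1. From these premises, the forecaster expected that the best orbital match would pair C5 with C1 and C7 with C6. The forecaster reasoned that C5 would have to approach the arm on path 1, while C7 should slip past it on path 2. The forecaster expected that path 2 would have the lower barrier. The forecaster judged that the size of the gap would depend on the difference in coefficients on the alkyne, and it guessed a figure for that gap.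

Energies below use one convention: the setting, unless another is named: electronic energy, ωB97M-V/def2-TZVP//B3LYP-D3(BJ)/def2-SVP, the gas phase, with a barrier measured from the separated molecules. On the ordering of the two paths, the blind forecast that path 2 would have the lower barrier holds: the barrier in electronic energy above the separated molecules at ωB97M-V/def2-TZVP//B3LYP-D3(BJ)/def2-SVP in the gas phase on path 1, 10.0 kcal/mol, is higher than that on path 2, 8.2 kcal/mol. The blind forecast of 2.0 kcal/mol for the gap by which path 2 would lie below the other, both barriers taken in electronic energy above the separated molecules at ωB97M-V/def2-TZVP//B3LYP-D3(BJ)/def2-SVP in the gas phase, came out 0.2 kcal/mol too large, which counts as a hit.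

Set side by side in the calculation, the barrier in electronic energy above the separated molecules at ωB97M-V/def2-TZVP//B3LYP-D3(BJ)/def2-SVP in the gas phase of path 2 lies 1.8 kcal/mol below that of path 1. On these barriers, path 2 is favoured over path 1, of the paths computed.

Now let us look inside the two transition states. By bond order is meant the Wiberg bond order in the IAO basis, at B3LYP-D3(BJ)/def2-SVP. On path 1, C7-C1 has covered 20% of the way to its product bond order at the transition state of path 1, and C5-C6 has covered 20% of the way to its product bond order. C5-C6 and C7-C1 are about equally far along at the transition state of path 1. Turning to path 2, C7-C6 has covered 19% of the way to its product bond order at the transition state of path 2, and C5-C1 has covered 21% of the way to its product bond order. At the transition state of path 2, C5-C1 and C7-C6 are about equally far along. As a single measure of this balance, path 1 has a synchronicity of 1.00 at the transition state of path 1. Path 2 has a synchronicity of 0.95 at the transition state of path 2.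

How do the two paths compare in overall progress? The mean share of their change in bond order that the two forming bonds have made at the transition state of path 1, 20%, and that at the transition state of path 2, 20%, are about the same. On the position along the path, the transition state is early in both paths.

What do the barriers look like at the level used for the geometries? The barrier in electronic energy above the separated molecules at B3LYP-D3(BJ)/def2-SVP in the gas phase on path 1, 6.7 kcal/mol, and that on path 2, 5.9 kcal/mol, are about the same.

And what about the two ring products? The reaction energy in electronic energy between the separate, relaxed molecules of the two sides at ωB97M-V/def2-TZVP//B3LYP-D3(BJ)/def2-SVP in the gas phase on path 1, -95.4 kcal/mol, and that on path 2, -95.4 kcal/mol, are about the same.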